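`C[CH:6]([CH3:4])[N+:7](C)(C)[O-:1]>>C[CH:6]=[CH2:4].C[N:7](C)[OH:1]`

`C[N+:7](C)([CH2:6][CH3:4])[O-:1]>>[CH2:4]=[CH2:6].C[N:7](C)[OH:1]`

The two reactions drawn here belong to one class: read from left to right, each is a Cope elimination.

Same in both: N7 has four bonds, two to methyl groups, one to O1 and one to C6. N7 bears the formal positive charge, O1 the formal negative one, and each molecule is a neutral amine oxide. C6 is bonded to C4, and C4 carries H4. The bond changes are shared by the isopropyl member and the ethyl member: H4-O1 forms, H4-C4 breaks, C6-N7 breaks, and C4-C6 rises to a double bond. The one group changed is the alkyl group on N7: isopropyl in the isopropyl member, ethyl in the ethyl member. The difference sits directly on C6, a reacting atom: the isopropyl member has a methyl group there, where the ethyl member has a hydrogen. Products: the isopropyl member gives propene, the ethyl member gives ethene, and each gives dimethylhydroxylamine, with the former H4 now on O1.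

The two barriers have the same kind of zero: the reactant at its lowest located minimum; no lower barrier is named where the two lie within 1.0 kcal/mol; the numbers compared are electronic energies in the gas phase; one set of geometries, from B3LYP-D3(BJ)/def2-SVP, serves both levels. For the isopropyl member the barrier at B3LYP-D3(BJ)/def2-SVP is 18.1 kcal/mol, for the ethyl member it is 19.6 kcal/mol; between the two lies a gap of 1.5 kcal/mol, the isopropyl member being the lower. At B3LYP-D3(BJ)/def2-TZVP the calculation gives 21.4 kcal/mol for the isopropyl member and 23.0 kcal/mol for the ethyl member; the isopropyl member's is the lower by 1.6 kcal/mol. Set against B3LYP-D3(BJ)/def2-SVP, B3LYP-D3(BJ)/def2-TZVP moves the isopropyl member's barrier by +3.3 kcal/mol and the ethyl member's by +3.4 kcal/mol: the gap (the ethyl member's barrier less the isopropyl member's) goes from +1.5 kcal/mol to +1.6 kcal/mol and so moves by 0.1 kcal/mol. For the 65 pairs counted in this class, which 82 reactions make up, the sizes of the moves have these medians: 2.6 kcal/mol for a barrier, 0.8 kcal/mol for a gap; for eight of ten gaps the move is 2.2 kcal/mol or less; the order that is called at B3LYP-D3(BJ)/def2-SVP, in 57 pairs, stands at B3LYP-D3(BJ)/def2-TZVP in 43, is turned round in none and is too close to call in 14; this pair is among those counted. For a further pair of this class, the gap at B3LYP-D3(BJ)/def2-SVP carries over to B3LYP-D3(BJ)/def2-TZVP as it is, within 2.2 kcal/mol in eight cases of ten; a barrier by itself moves by 2.6 kcal/mol in the median, at least twice as far as a gap (0.8 kcal/mol); these numbers leave aside how near either level comes to the truth. Here the gap moves by 0.1 kcal/mol, which is within the allowance of 2.2 kcal/mol; and the order stands: the lower barrier is the isopropyl member's at B3LYP-D3(BJ)/def2-SVP and at B3LYP-D3(BJ)/def2-TZVP.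

How often such an estimate holds was counted on some computed cases of the class; for further cases it may hold less often.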